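Bonds to make and break in `F[C:2][F:1].CC[C:5]#[C:6]Cl>>CC[C:5]1=[C:6](Cl)[C@@:2]1(F)[F:1]`: two to make, C2-C5 and C2-C6, both at the carbene carbon; nothing to break outright, though C5-C6 is triple on the left and double on the right. As drawn, from left to right, this step is an addition of a singlet carbene to an alkyne (a cyclopropene forms). The carbene is `F[C:2][F:1]`: a single carbon, C2, bearing two fluorines, F1 being one of them, and no other substituent. The alkyne is `CC[C:5]#[C:6]Cl`, with its triple bond between C5 and C6; C5 carries the ethyl group and C6 the chlorine. New in the product: a three-membered ring of C2, C5 and C6, with the C5-C6 double bond inside it, and C2 now a ring carbon bonded to four atoms, two of them fluorines. In this class two molecules meet at the saddle point; its barriers here are measured from the separated molecules, at B3LYP-D3(BJ)/def2-SVP, gas phase, on that level's own geometries and harmonic frequencies. Zero-point energy is what a molecule's vibrations keep at absolute zero; a barrier takes in its change from starting point to saddle point. This step has an electronic barrier of 2.6 kcal/mol; with zero-point energy it stands at 3.2 kcal/mol: a correction of +0.6 kcal/mol. In the 94 steps counted for this class the median correction is +0.8 kcal/mol, four in five from +0.6 kcal/mol to +0.9 kcal/mol; this step's correction lies at the lower end of that range. On a further step of the class add 0.8 kcal/mol to the electronic barrier and keep a margin of 0.2 kcal/mol: that held in at least four of five counted steps. For this step the sum is 3.4 kcal/mol, the computed barrier 3.2 kcal/mol: a gap of 0.2 kcal/mol, inside the margin.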